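`CO[C@@H:2]1[CH2:1][C:6](C(F)(F)F)=[N:4]1>>CO/[CH:2]=[N:4]\[C:6](C(F)(F)F)=[CH2:1]`

`COC(=O)c1ccc([C@H:2]2[CH2:1][C:6](C(F)(F)F)=[N:4]2)cc1>>COC(=O)c1ccc(/[CH:2]=[N:4]\[C:6](C(F)(F)F)=[CH2:1])cc1`

One class holds both reactions shown: taken from left to right as drawn, either one is a four-electron ring opening of a 1-azetine.

Both reactions share one frame: each left-hand side is a four-membered ring of three carbons and one nitrogen, and each right-hand side is an open chain. Around the ring, C2 is bonded to C1 and to N4, C1 is a methylene carbon bonded to C6, and C6 carries the trifluoromethyl group and a double bond to N4. The right-hand sides hold these atoms in the sequence C2, N4, C6, C1, with a methylene end at C1. For both members the bond changes are the same. The C1-C2 bond breaks, and it is the one bond of the left-hand side that is gone on the right-hand side. C1-C6 rises to a double bond, N4-C2 rises to a double bond, and C6-N4 drops to a single bond. The right-hand side joins no pair of atoms that stood unconnected on the left-hand side. The one change from member to member is the group on C2, and it stands on that atom on both sides. In the methoxy member, the oxygen of the group is bonded directly to C2. In the 4-(methoxycarbonyl)phenyl member, a carbon of a benzene ring is bonded directly to C2, and the ester group stands on the ring position opposite that carbon, removed from every atom whose bonds change.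

A reaction energy is, for both members, the difference between the reactant and the product, each at its lowest located minimum, left-hand side subtracted from right-hand side; the four numbers rest on the structures optimised at B3LYP-D3(BJ)/def2-SVP, on which the harmonic frequencies are computed at the same level; what is compared throughout is the reaction energy at B3LYP-D3(BJ)/def2-SVP in the gas phase; reaction energies are ranked with their signs, the more negative being the lower, and not ranked at 1.0 kcal/mol or less apart; each free energy is that of ideal gases at 1 atm and 298.15 K.

The methoxy member has a reaction energy of -15.2 kcal/mol in electronic energy, the 4-(methoxycarbonyl)phenyl member one of -9.1 kcal/mol: a difference of 6.1 kcal/mol, and the methoxy member lies lower.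

The reaction energies in free energy are -15.3 kcal/mol (the methoxy member) and -9.4 kcal/mol (the 4-(methoxycarbonyl)phenyl member); the two differ by 5.9 kcal/mol, with the methoxy member the lower.

The 4-(methoxycarbonyl)phenyl member's reaction energy less the methoxy member's equals the energy of an exchange on paper, in which the 4-(methoxycarbonyl)phenyl member's reaction runs forwards and the methoxy member's backwards.

The step from electronic energy to free energy changes the reaction energy of the methoxy member by -0.1 kcal/mol and that of the 4-(methoxycarbonyl)phenyl member by -0.3 kcal/mol; the difference reads +6.1 kcal/mol in electronic energy and +5.9 kcal/mol in free energy and so changes by 0.2 kcal/mol.

For 313 pairs from 264 reactions of the class, the median shift of a reaction energy is 1.5 kcal/mol in size, the median change of a difference 0.4 kcal/mol; eight in ten differences change by 1.0 kcal/mol or less; ranking is possible in electronic energy for 232 pairs: in free energy the ranking comes out the same in 198, opposite in none, too close to call in 34; this pair was itself counted.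

For one more pair from the class, the difference in electronic energy serves as the estimate in free energy, to within 1.0 kcal/mol eight times out of ten; the ranking is kept in 198 of 232 ranked pairs; the 0.4 kcal/mol of a difference compares with 1.5 kcal/mol for a reaction energy on its own: at least double; the counts compare one setting with the other and give no verdict on the harmonic treatment.

Carried over unchanged, this pair's difference would be off by 0.2 kcal/mol, within the 1.0 kcal/mol allowed; the ranking is the same both times: the methoxy member lies lower in electronic energy and in free energy.

How often such an estimate holds was counted on some computed cases of the class; for further cases it may hold less often.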